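The 2-fluorophenyl member: `Fc1ccccc1[C@H:8]1[CH:2]=[CH:1][CH2:9][N:3]=[N:7]1>>Fc1ccccc1/[CH:8]=[CH:2]/[CH:1]=[CH2:9].[N:3]#[N:7]`. The 3-furyl member: `c1cc([C@H:8]2[CH:2]=[CH:1][CH2:9][N:3]=[N:7]2)co1>>c1cc(/[CH:8]=[CH:2]/[CH:1]=[CH2:9])co1.[N:7]#[N:3]`.

One class holds both reactions shown: taken from left to right as drawn, either one is a retro-Diels-Alder loss of dinitrogen from a 3,6-dihydropyridazine to a diene.

Both members share the same reacting core. Each left-hand side is one molecule, a six-membered ring of C8, C2, C1, C9, N3 and N7, with C2-C1 and N3-N7 drawn as double bonds. Each right-hand side holds two molecules: an open-chain diene running C8, C2, C1, C9, and dinitrogen made of N3 and N7. The bonds C8-N7 and C9-N3 break, so the ring opens at both nitrogen atoms. C8-C2 rises to a double bond, and so does C1-C9. C2-C1 drops to a single bond. N3-N7 rises to a triple bond. No new pair of atoms becomes bonded. The one group changed is the ring substituent on C8. On the left-hand side it sits directly on an atom whose bonds change, as C8 is bonded to N7 and C2. On the right-hand side it remains on C8, a terminal carbon of the diene and one end of the C8-C2 double bond. In the 2-fluorophenyl member, the attachment carbon of the group is next to the carbon bearing fluorine. In the 3-furyl member, one ring carbon separates the attachment carbon from the furan oxygen.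

Reactants and products keep the structures optimised at B3LYP-D3(BJ)/def2-SVP, at whichever level their energy is computed; both reaction energies are defined alike: the difference between the separate, relaxed molecules of the two sides, with the left-hand side subtracted; reaction energies are ranked with their signs, the more negative being the lower, and not ranked at 1.0 kcal/mol or less apart; the reaction energies compared are electronic ones, for the gas phase. Taken at B3LYP-D3(BJ)/def2-SVP, the reaction energy is -37.4 kcal/mol in the 2-fluorophenyl member's case and -39.1 kcal/mol in the 3-furyl member's; the two differ by 1.7 kcal/mol, with the 3-furyl member the lower. At ωB97M-V/def2-TZVP the reaction energy of the 2-fluorophenyl member is -39.5 kcal/mol and that of the 3-furyl member -42.2 kcal/mol; the difference comes to 2.7 kcal/mol, and the lower value belongs to the 3-furyl member. The difference, the 3-furyl member's reaction energy less the 2-fluorophenyl member's, is itself a reaction energy: that of a formal exchange, the 3-furyl member's reaction run forwards and the 2-fluorophenyl member's run backwards. The shifts from B3LYP-D3(BJ)/def2-SVP to ωB97M-V/def2-TZVP are -2.1 kcal/mol (the 2-fluorophenyl member) and -3.1 kcal/mol (the 3-furyl member); the difference between the two changes by 1.0 kcal/mol, from -1.7 kcal/mol to -2.7 kcal/mol. Within the class (315 counted pairs from 253 reactions), 0.5 kcal/mol is the median size of a difference's change, 4.5 kcal/mol that of a reaction energy's shift; in eight pairs out of ten the change is 1.2 kcal/mol or less; ranking is possible at B3LYP-D3(BJ)/def2-SVP for 240 pairs: at ωB97M-V/def2-TZVP the ranking comes out the same in 201, opposite in none, too close to call in 39; the pairs counted for the class include this pair. If a further pair from the class is to be judged, take the difference as it stands at B3LYP-D3(BJ)/def2-SVP and use that value at ωB97M-V/def2-TZVP: eight pairs out of ten stay within 1.2 kcal/mol; the ranking is kept in 201 of 240 ranked pairs; one reaction energy alone shifts by 4.5 kcal/mol in the median, at least double the 0.5 kcal/mol of a difference; agreement between the two settings is counted; the accuracy of either level is a separate matter. This pair's own difference changes by 1.0 kcal/mol between the two settings, within the rule's 1.2 kcal/mol; at B3LYP-D3(BJ)/def2-SVP as at ωB97M-V/def2-TZVP, the lower reaction energy belongs to the 3-furyl member.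

How often such an estimate holds was counted on some computed cases of the class; for further cases it may hold less often.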